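Which bonds have to be made and which broken, and between which labelled atoms, in `CC(=O)c1ccc([C:9](=[O:5])[CH:7]=[C:2]=[O:4])cc1.CO[C:1]#[CH:8]>>CO[c:1]1[o:5][c:9](-c2ccc(C(C)=O)cc2)[cH:7][c:2](=[O:4])[cH:8]1`?

As drawn, from left to right, this step is a [4+2] cycloaddition of an alpha-oxoketene with an alkyne to a 4H-pyran-4-one.

Count them off the labels and you get two bonds that form, O5-C1 and C2-C8, and none that breaks. What are the two molecules? The alpha-oxoketene carries a benzene ring with two groups para to each other: an acetyl group, untouched by the step, and the chain that reacts. That chain runs from the ring to the ketone carbon C9, which bears the carbonyl oxygen O5, on to C7, which bears one hydrogen, and on to C2, the ketene carbon, double-bonded to both C7 and O4. The alkyne is small: C1 bears a methoxy group, C8 bears a hydrogen, and a triple bond joins the two. What happens to the bonds already there? O5-C9 and C7-C2 each drop to a single bond, while C9-C7 rises to a double bond. C1-C8 goes from a triple to a double bond. Where does each end of the alkyne go? C1 takes O5 and C8 takes C2, and that closes a new ring of six atoms: O5, C1, C8, C2, C7 and C9. In that ring C1 bears the methoxy group, C9 bears the benzene ring, C2 is a carbonyl carbon with O4 on it, and C7 and C8 each bear a hydrogen.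

Barriers from the separated molecules, in electronic energy, in the gas phase, on geometries optimised at B3LYP-D3(BJ)/def2-SVP. At B3LYP-D3(BJ)/def2-SVP this step's barrier is 2.6 kcal/mol, at B3LYP-D3(BJ)/def2-TZVP 5.6 kcal/mol: a move by +3.0 kcal/mol. For that change the class's median is +3.4 kcal/mol over 127 steps computed alike; eight of ten lie between +2.9 kcal/mol and +4.1 kcal/mol; this step lies inside that span. For a next step of this class computed alike: add the class's median to the barrier at B3LYP-D3(BJ)/def2-SVP and allow for 0.7 kcal/mol: in eight of ten or more of these steps the sum lay that near the barrier at B3LYP-D3(BJ)/def2-TZVP. For this step too the sum came within the allowance: 6.0 kcal/mol, 0.4 kcal/mol from its barrier at B3LYP-D3(BJ)/def2-TZVP; with nothing added the two barriers lie 3.0 kcal/mol apart; this step is itself among the 127 steps counted.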